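What sits around the atoms that react? In `Fc1cc(F)c[n:4]c1` the ring nitrogen N4 has two ring neighbours, both carbons bearing hydrogen, and fluorine stands on the next carbon out on either side. In `Clc1ccc([C:6](=[O:9])[O:2][OH:8])cc1` the outer peroxide oxygen O8 carries H8 and is joined to O2. O2 sits on C6, which also bears the doubly bonded O9 and a para-chlorophenyl ring.

The step as drawn is `Fc1cc(F)c[n:4]c1.Clc1ccc([C:6](=[O:9])[O:2][OH:8])cc1>>Fc1cc(F)c[n+:4]([O-:8])c1.Clc1ccc([C:6]([OH:9])=[O:2])cc1`. The step drawn here, read from left to right, is an oxidation of a pyridine at nitrogen to its N-oxide by a peracid. Two bonds form, N4-O8 and H8-O9, and two break, O8-H8 and O8-O2. On the acid side, O2-C6 rises to a double bond, while C6-O9 drops to a single bond.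

How should the substituents bear on the climb? The forecaster reasoned that the lone pair on N4 would push the peroxide bond apart. It thought the two fluorines would pull electron density out of the ring and weaken that push. The chloro group was thought to help the peracid slightly. The forecaster judged that the fluorines would outweigh the chloro group, so that the barrier would exceed that of the parent pyridine.

And the energy of the whole step? The forecaster reasoned that a weak oxygen-oxygen bond would give way to a strong nitrogen-oxygen bond. It expected the peracid to become a more stable carboxylic acid, and it expected a strongly downhill step. It thought the fluorinated ring would trim that gain somewhat.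

How high is the saddle point? Unless something else is named, an energy here is an electronic energy at ωB97M-V/def2-TZVP on geometries from B3LYP-D3(BJ)/def2-SVP in the gas phase and a barrier is counted from the separated molecules. The climb comes out as a 24.1 kcal/mol barrier above the separated molecules, in electronic energy at ωB97M-V/def2-TZVP//B3LYP-D3(BJ)/def2-SVP in the gas phase. For the barrier, the blind forecast of 22.0 kcal/mol for the barrier in electronic energy above the separated molecules at ωB97M-V/def2-TZVP//B3LYP-D3(BJ)/def2-SVP in the gas phase came out 2.1 kcal/mol too low.

What does that barrier become as the kind of energy changes? Zero-point energy comes in with a 23.8 kcal/mol barrier above the separated molecules, in electronic energy with zero-point energy at ωB97M-V/def2-TZVP//B3LYP-D3(BJ)/def2-SVP in the gas phase. The enthalpy of activation is the enthalpy of the saddle point minus the enthalpy of the starting molecules. Enthalpy brings a 23.9 kcal/mol barrier above the separated molecules, in enthalpy at ωB97M-V/def2-TZVP//B3LYP-D3(BJ)/def2-SVP in the gas phase. Free energy brings a 34.4 kcal/mol barrier above the separated molecules, in free energy (harmonic, 1 atm) at ωB97M-V/def2-TZVP//B3LYP-D3(BJ)/def2-SVP in the gas phase. The treatment of low modes yields a 36.5 kcal/mol barrier above the separated molecules, in free energy (low modes after Grimme, 1 atm) at ωB97M-V/def2-TZVP//B3LYP-D3(BJ)/def2-SVP in the gas phase. Another standard state yields a 32.5 kcal/mol barrier above the separated molecules, in free energy (harmonic, 1 M) at ωB97M-V/def2-TZVP//B3LYP-D3(BJ)/def2-SVP in the gas phase. With both choices in place, the climb stands at a 34.6 kcal/mol barrier above the separated molecules, in free energy (low modes after Grimme, 1 M) at ωB97M-V/def2-TZVP//B3LYP-D3(BJ)/def2-SVP in the gas phase.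

From where is the climb counted? The two partners also form a complex, and that complex is a second zero. Counted from it, the calculation arrives at a 31.9 kcal/mol barrier above the complex of the two partners, in electronic energy at ωB97M-V/def2-TZVP//B3LYP-D3(BJ)/def2-SVP in the gas phase. Read in free energy from that same complex, the climb is a 31.3 kcal/mol barrier above the complex of the two partners, in free energy (harmonic, 1 atm) at ωB97M-V/def2-TZVP//B3LYP-D3(BJ)/def2-SVP in the gas phase.

Where does the step lead? The molecules show a reaction energy that comes to -20.6 kcal/mol between the separate, relaxed molecules of the two sides, in electronic energy at ωB97M-V/def2-TZVP//B3LYP-D3(BJ)/def2-SVP in the gas phase. The path shows a reaction energy that comes to -26.4 kcal/mol between the minima at the two ends of the path, in electronic energy at ωB97M-V/def2-TZVP//B3LYP-D3(BJ)/def2-SVP in the gas phase. The path also has a reaction energy that comes to -28.7 kcal/mol between the minima at the two ends of the path, in electronic energy at B3LYP-D3(BJ)/def2-SVP in the gas phase. The blind forecast of -40.0 kcal/mol for the reaction energy in electronic energy between the separate, relaxed molecules of the two sides at ωB97M-V/def2-TZVP//B3LYP-D3(BJ)/def2-SVP in the gas phase came out 19.4 kcal/mol too low.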